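Start with what you can read off the drawing. You have two molecules, `[CH2:7]=[CH:4][CH2:9][B:1]1OCCO1` and `C=C[CH:2]=[O:8]`. What sits on the reacting atoms? On the boron side, B1 is a member of a five-membered ring, with an oxygen on either side of it, and its third bond goes to C9, the methylene end of an allyl group. C9 is joined to C4, and C4 is double-bonded to the terminal carbon C7. On the other side, C2 is an aldehyde carbon: it holds O8 by a double bond, and it bears one hydrogen and a vinyl group.

What has to happen? C7-C2 forms, B1-O8 forms and C9-B1 breaks. C4-C9 rises to a double bond, C7-C4 drops to a single bond and O8-C2 drops to a single bond. With its labels, the whole reaction reads `C1CO[B:1]([CH2:9][CH:4]=[CH2:7])O1.C=C[CH:2]=[O:8]>>C=C[C@@H:2]([CH2:7][CH:4]=[CH2:9])[O:8][B:1]1OCCO1`. You end at `[CH2:9]=[CH:4][CH2:7][C@H:2](C=C)[O:8][B:1]1OCCO1`, with the allyl chain on C2 and boron on O8.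

Where, then, do the two paths part? Both make and break exactly these bonds, and they differ by name. B1, C9, C4, C7, C2 and O8 form a ring of six atoms at the transition state: a chair on one path, a boat on the other.

What should the shape change? The forecaster reasoned that the chair would keep the groups around this ring staggered. The forecaster thought that the boat would eclipse a hydrogen on C7 against the hydrogen or the vinyl group on C2. The forecaster argued that the allyl pi system would have to bend more in the boat to reach boron and the carbonyl carbon at once. The forecaster judged that the unsubstituted allyl group and the small aldehyde would not amplify the gap. The forecaster expected that the chair path would have the lower barrier.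

What follows is electronic energy at ωB97M-V/def2-TZVP on geometries from B3LYP-D3(BJ)/def2-SVP in the gas phase wherever nothing else is named, with each barrier counted from the separated molecules. On the ordering of the two paths: the blind forecast that the chair path would have the lower barrier holds: the barrier in electronic energy above the separated molecules at ωB97M-V/def2-TZVP//B3LYP-D3(BJ)/def2-SVP in the gas phase on the boat path, 15.0 kcal/mol, is higher than that on the chair path, 5.2 kcal/mol. The blind forecast of 3.5 kcal/mol for the gap by which the chair path would lie below the other, both barriers taken in electronic energy above the separated molecules at ωB97M-V/def2-TZVP//B3LYP-D3(BJ)/def2-SVP in the gas phase, came out 6.3 kcal/mol too small.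

Now set the two saddle points side by side: the barrier in electronic energy above the separated molecules at ωB97M-V/def2-TZVP//B3LYP-D3(BJ)/def2-SVP in the gas phase of the chair path lies 9.8 kcal/mol below that of the boat path. The chair path is favoured over the boat path, of the paths computed.

Next, go inside the two transition states. Charges are IAO charges and bond orders are Wiberg bond orders in the IAO basis, at B3LYP-D3(BJ)/def2-SVP. Where on the path do they stand? The transition state is central in both paths.

Take the chair path and compare its bonds in pairs. B1-O8 is further along than C7-C2 at the chair transition state, and B1-O8 is further along than C9-B1 at the chair transition state. And the remaining pair? C7-C2 and C9-B1 are about equally far along at the chair transition state.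

Now put the same questions to the boat path. At the boat transition state, B1-O8 is further along than C7-C2, and at the boat transition state, C9-B1 is less advanced than B1-O8. And the remaining pair here? C9-B1 and C7-C2 are about equally far along at the boat transition state.

How do the two transition states compare overall? The two paths are about the same in the mean share of their change in bond order that the three forming and breaking bonds have made, the charge on C7, the charge on C9, the charge on B1, the charge on O8, the charge on C2 and the synchronicity, all at the transition state.

Now look at where the paths end. Both lead to the same drawn product. The reaction energy in electronic energy between the separate, relaxed molecules of the two sides at ωB97M-V/def2-TZVP//B3LYP-D3(BJ)/def2-SVP in the gas phase on the boat path, -39.2 kcal/mol, and that on the chair path, -39.3 kcal/mol, are about the same.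

You have one pair of barriers still to see, from the method that supplied the geometries. The barrier in electronic energy above the separated molecules at B3LYP-D3(BJ)/def2-SVP in the gas phase on the chair path, -0.9 kcal/mol, is lower than that on the boat path, 7.4 kcal/mol.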